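How far along its path from reactant to product does the saddle point of the step `C[BH-:7](C)[O+:4]=[CH:2]Cc1ccc(Cl)cc1>>C[B:7](C)[O:4][CH2:2]Cc1ccc(Cl)cc1` lie, and where does that place it among the steps of its class?

Start with the bonds to be made and broken. H7-C2 forms. B7-H7 breaks. C2-O4 drops to a single bond. B7-O4 is drawn as a single bond on both sides of the arrow. As drawn, from left to right, this step is a hydride shift from boron to carbon in the Lewis adduct of a borane and a carbonyl compound.

The reactant is one molecule with a chain running from boron through oxygen to carbon. B7 carries two methyl groups, H7 and O4, and it bears the formal negative charge. O4 is bonded to B7 and doubly bonded to C2, and it bears the formal positive charge. These two charges cancel, so the molecule has no net charge. C2 carries one hydrogen of its own and a methylene group. That methylene group links C2 to a benzene ring, and the ring carries a chlorine para to the methylene group. The carbonyl part of the adduct is therefore an aldehyde, and the borane part is dimethylborane.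

H7 starts on B7 and ends on C2. B7 and C2 are both bonded to O4 and share no bond with each other, so the hydrogen passes from one neighbour of O4 to the other within the one molecule.

In the product, B7 carries the two methyl groups and O4, and it has no formal charge. O4 is singly bonded to B7 and to C2, and it also has no formal charge. C2 is singly bonded to the former H7, to its own hydrogen, to O4 and to the methylene group. It is now a methylene group itself, so two methylene groups connect O4 to the chlorinated ring. The groups on the reacting atoms are thus the two methyl groups on B7 and the chlorophenyl-bearing methylene group on C2.

How far a bond has come means the share that it has made of its change in Wiberg bond order between the path's two ends; energies are electronic, at B3LYP-D3(BJ)/def2-SVP, in the gas phase, counted from the minimum at the reactant end of the path. The step has a barrier of 10.8 kcal/mol and a reaction energy of -47.0 kcal/mol. The saddle point in numbers: H7-C2 1.92 Å (bond order 0.10) and B7-H7 1.25 Å (bond order 0.80). There the two forming and breaking bonds have come 13% of their way on the mean; in its class, 85 steps computed alike, the median is 10% and eight of ten lie between 4% and 14%: this step lies at the upper edge of that span, within a point of its end. Cut in two at their median reaction energy, -37.5 kcal/mol, these steps part so: the more downhill half has its saddle points at a median of 12%, the other half at 10%: 2 points apart, the more downhill half the further along, but step by step the tie is weak (a correlation of -0.16 between reaction energy and progress; short of -0.50): in this class the two halves do not part clearly; this step is of the more downhill half. Its class beside two others computed alike, in the order of their median reaction energies; each gives that median and the median of how far the bonds have come at the saddle points: this step's own class, 85 steps: -37.5 kcal/mol, 10%; 75 steps of the kind a transfer of two hydrogens from formic acid to an imine, drawn as one step: -19.4 kcal/mol, 50%; 181 steps of the kind a retro-Diels-Alder loss of an alkyne from a 7-oxanorbornadiene to a furan: +11.1 kcal/mol, 60%. Eight of ten or more of the steps of this step's class keep within 6 points of its median; allow for as much on a next step of the class.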